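`[CH3:3][OH:8].C[C:1](C)=[N:6]CC#N`

The bonds H3-C1 and H8-N6 have to form and the bonds H3-C3 and O8-H8 have to break in `[CH3:3][OH:8].C[C:1](C)=[N:6]CC#N>>[CH2:3]=[O:8].C[CH:1](C)[NH:6]CC#N`. As drawn, from left to right, this step is an uncatalysed transfer of two hydrogens from an alcohol to an imine. The alcohol `[CH3:3][OH:8]` is methanol: its carbon C3 bears H3 and two other hydrogens and is bonded to O8, and O8 bears H8. The imine `C[C:1](C)=[N:6]CC#N` has its double bond between C1 and N6. C1 bears two methyl groups and carries no hydrogen. N6 bears a methylene group and likewise carries no hydrogen. That methylene group holds a cyano group at its other end. The nitrogen of the cyano group is a second nitrogen in the molecule, but it carries no label and none of its bonds change. Neither reactant has a ring or a formal charge as drawn. Six atoms take part in the changes: C1, N6, C3, O8, H3 and H8. The two hydrogens of the alcohol have different destinations. H3 leaves C3 and ends on C1, so one carbon hands a hydrogen to the other carbon. H8 leaves O8 and ends on N6, so the oxygen hands its hydrogen to the imine nitrogen. C1-N6 drops to a single bond. C3-O8 rises to a double bond. The two other hydrogens on C3 stay bonded to it, and the methyl groups, the methylene group and the cyano group stay as drawn. The products are formaldehyde, `[CH2:3]=[O:8]`, in which C3 now bears two hydrogens and a double bond to O8, and the secondary amine `C[CH:1](C)[NH:6]CC#N`, in which C1 now bears the former H3 and N6 now bears the former H8. In this class two molecules meet at the saddle point; level, geometries and harmonic frequencies: B3LYP-D3(BJ)/def2-SVP; ideal gases, 298.15 K, 1 atm each; barriers count from the separated molecules. Added here are the changes in zero-point energy and thermal enthalpy and the entropy term, which is minus the temperature times the change in entropy. A correction of +11.8 kcal/mol leads from 18.8 kcal/mol in electronic energy to 30.6 kcal/mol in free energy. By itself the entropy term is +14.1 kcal/mol: two molecules that moved freely are one unit at the saddle point, and that motion is now vibration. In the 76 reactions counted for this class the median correction is +10.6 kcal/mol, four in five from +10.0 kcal/mol to +12.3 kcal/mol; here it lies inside that range. What to try on a further reaction of the class: add 10.6 kcal/mol, allow a margin of 1.7 kcal/mol; at least four cases in five stayed inside that. Here: 18.8 kcal/mol plus 10.6 kcal/mol makes 29.4 kcal/mol, against 30.6 kcal/mol computed: 1.2 kcal/mol apart, inside the margin.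

How often such an estimate holds was counted on some computed cases of the class; for further cases it may hold less often.

B3LYP-D3(BJ)/def2-SVP puts this step's electronic barrier too low: on the same geometries ωB97M-V/def2-TZVP gives 30.2 kcal/mol.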